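How high is the barrier of this step, and what should I allow for on a next step of the same class?

Let us start with what sits on the reacting atoms in the reaction as drawn: `C[N+:4](=[CH2:2])[N-:1]C(=O)C(F)(F)F.NC(=O)[CH:5]=[CH2:8]>>C[N:4]1[CH2:2][C@@H:5](C(N)=O)[CH2:8][N:1]1C(=O)C(F)(F)F`. The step drawn here, read from left to right, is a 1,3-dipolar cycloaddition of an azomethine imine to an alkene.

In the dipole, C2 is a methylene end, with two hydrogens and a double bond to N4. N4 carries the formal positive charge and a methyl group. Its neighbour N1 carries the formal negative charge and a trifluoroacetyl group, a carbonyl bonded directly to N1 with a trifluoromethyl group on its carbon. N4 is the middle atom of the dipole, with C2 and N1 as its two ends.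

The alkene partner is acrylamide. C5 bears one hydrogen and the carbamoyl group, whose nitrogen carries two hydrogens. C8 is a methylene end.

Two bonds form. C2-C5 forms and links the methylene end of the dipole to the carbon that bears the carbamoyl group. N1-C8 forms and links the acylated nitrogen to the methylene end of the alkene. C2-N4 drops to a single bond. C5-C8 drops to a single bond.

The product `C[N:4]1[CH2:2][C@@H:5](C(N)=O)[CH2:8][N:1]1C(=O)C(F)(F)F` is a saturated five-membered ring of two nitrogens and three carbons, and it has no formal charges: N4 is a neutral amine nitrogen, N1 a neutral amide nitrogen, and C5 a stereocentre.

Geometries from B3LYP-D3(BJ)/def2-SVP; on them electronic energies in the gas phase, barriers from the separated molecules. The transition state computed for this step is the exo one. From B3LYP-D3(BJ)/def2-SVP to ωB97M-V/def2-TZVP this step's barrier goes from 2.1 kcal/mol to 8.1 kcal/mol: by +6.0 kcal/mol. The median move among 339 steps of its class computed alike is +5.8 kcal/mol; eight of ten are found in the span from +4.4 kcal/mol to +7.4 kcal/mol: this step lies inside that span. On a next step computed alike the B3LYP-D3(BJ)/def2-SVP barrier and the class's median together estimate the barrier that ωB97M-V/def2-TZVP would give, allowance 1.6 kcal/mol: eight of ten or more of the steps counted came within the allowance. The bare distance between this step's two barriers is 6.0 kcal/mol; once the median is added the distance is 0.2 kcal/mol (the sum: 7.9 kcal/mol): within the allowance. This step is itself among the 339 steps counted.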